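`C[N+:1]([BH-:7](c1ccoc1)c1ccoc1)=[CH2:3]`

H7-C3 has to be made and B7-H7 has to be broken, and you can read both off the drawing: `C[N+:1]([BH-:7](c1ccoc1)c1ccoc1)=[CH2:3]>>C[N:1]([B:7](c1ccoc1)c1ccoc1)[CH3:3]`. As drawn, from left to right, this step is a hydride shift from boron to carbon in the Lewis adduct of a borane and an imine. The step starts from the Lewis adduct of the borane and the imine, and the B-N bond stays; the saddle point and the path are computed here for that adduct alone, in the gas phase.

What do you have on the left? You have a single molecule that carries two formal charges, plus on N1 and minus on B7. Take N1 next: it stands in a double bond to C3, a methylene end with two hydrogens of its own, and it bears one methyl group. Where does H7 start? It starts on B7, as the one hydrogen that this boron carries. What else sits at B7? You find two furan rings there, each a five-membered ring with one oxygen, and each joined to B7 through a ring carbon that has no bond to that oxygen.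

And on the right? You again have one molecule, `C[N:1]([CH3:3])[B:7](c1ccoc1)c1ccoc1`, now with no formal charge on any atom. Look at C3 now: it holds three hydrogens, the former H7 among them, and it has become a methyl group, the second one on N1. C3-N1 drops to a single bond. What about B7? Count its bonds and you reach three.

In this class one molecule becomes another; both reaction energies are taken between the reactant and the product, each at its lowest located minimum, the reactant side's energy being taken off the product side's; energies, geometries and harmonic frequencies alike come from B3LYP-D3(BJ)/def2-SVP, gas phase. The electronic reaction energy of this step, -32.4 kcal/mol, becomes -30.6 kcal/mol with zero-point energy: the correction amounts to +1.8 kcal/mol. Every vibration keeps some energy even at absolute zero, its zero-point energy; no molecule is gained or lost here, so the correction reflects stiffer or softer vibrations, not more or fewer of them. Over 14,077 computed steps of every class in which one molecule becomes another (up to 26 non-hydrogen atoms), the corrections centre on a median of 0.0 kcal/mol, with four in five between -0.9 kcal/mol and +1.8 kcal/mol; for any such step of a class not counted here the electronic reaction energy stands as the estimate; margin 1.8 kcal/mol. Set apart as this class, 90 counted steps show a median correction of +1.8 kcal/mol, with +1.1 kcal/mol to +2.8 kcal/mol for four in five; this step lies inside that range. The reaction energy with zero-point energy of a further step of this class is estimated by its electronic reaction energy plus 1.8 kcal/mol, the margin being 1.0 kcal/mol (how far that range reaches from its median); the two margins come from how far the corrections scatter; the error of the level itself is in neither. On this step the coarser rule adds nothing: -32.4 kcal/mol against -30.6 kcal/mol computed, 1.8 kcal/mol apart, inside the coarser rule's margin of 1.8 kcal/mol. With the class's median, -32.4 kcal/mol plus 1.8 kcal/mol, the estimate for this step, -30.6 kcal/mol, meets the computed value to the tenth; the nearer estimate is the class's.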